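`C[N:1]([CH3:2])[CH:8](C)[N:3](C)C`

The reacting carbon C8 carries a hydrogen, a methyl group and two dimethylamino groups, one attached through N1 and one through N3. Each of these two nitrogens also bears two methyl groups, and the methyl group on N1 labelled C2 is the one that takes part. The reaction as drawn is `C[N:1]([CH3:2])[CH:8](C)[N:3](C)C>>C/[N:1]=[CH:8]/C.C[N:3](C)[CH3:2]`. In this step a carbon-nitrogen bond forms, two carbon-nitrogen bonds break and a carbon-nitrogen single bond becomes a double bond; the steps of its class, steps that start from one molecule, taken from a public data set and computed anew, all share this pattern of bonds between the same elements. In the steps of one class the same bonds change and the same ones share an atom; the members have at most 10 non-hydrogen atoms.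

What is the starting molecule? It is `C[CH:8]([N:1](C)[CH3:2])[N:3](C)C`, a single open-chain diamine with both amine nitrogens on C8. N1 and N3 each hold three bonds to carbon.

Which bonds change between the labelled atoms? The methyl group C2 passes from N1 to N3: C2-N1 breaks and C2-N3 forms. C8-N3 breaks as well, and C8-N1 rises to a double bond.

What shape do the reacting atoms take at the saddle point? There N1, C2, N3 and C8 form a ring of four atoms.

What is new at the end? Two molecules stand where there was one. The imine `C/[CH:8]=[N:1]/C` has its new double bond between N1 and C8, with a methyl group on N1 and a hydrogen and a methyl group on C8. The other product, `C[N:3](C)[CH3:2]`, is trimethylamine, with C2 as the third methyl group on N3.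

Geometries from B3LYP-D3(BJ)/def2-SVP; on them electronic energies in the gas phase, barriers from the minimum at the reactant end of the path.

This step's barrier is 84.6 kcal/mol at B3LYP-D3(BJ)/def2-SVP and 86.8 kcal/mol at ωB97M-V/def2-TZVP: it moves by +2.2 kcal/mol. For that change the class's median is +0.1 kcal/mol over 162 steps computed alike; eight of ten lie between -2.4 kcal/mol and +4.5 kcal/mol; this step lies inside that span. The class's median move is small, +0.1 kcal/mol, so it is the allowance that counts; what carries over to a next step computed alike is the barrier at B3LYP-D3(BJ)/def2-SVP plus the class's median, with an allowance of 4.4 kcal/mol, as an estimate of the barrier at ωB97M-V/def2-TZVP: it held in eight of ten or more of these steps. This step's own two misses: 2.2 kcal/mol with nothing added, 2.1 kcal/mol with the median added (84.7 kcal/mol against 86.8 kcal/mol); the second is within the allowance. This step is itself among the 162 steps counted.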